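Bonds to track, straight from `CO[C:1]1=[N:7][C@H:9](c2ccc(Cl)cc2)[CH2:8]1>>CO[C:1](/[N:7]=[CH:9]/c1ccc(Cl)cc1)=[CH2:8]`: C8-C9 breaks, C8-C1 rises to a double bond, N7-C9 rises to a double bond, and C1-N7 drops to a single bond. The step drawn here, read from left to right, is a four-electron ring opening of a 1-azetine.

Note to self on the left-hand molecule: its ring has four atoms, in the order C1, N7, C9, C8. C1 carries the methoxy group through its oxygen and has no hydrogen; it is joined to N7 by the one double bond of the ring and to C8 by a single bond. N7 bears nothing outside the ring: its only neighbours are C1 and C9. C9 is the stereocentre as drawn, with one hydrogen and a para-chlorophenyl group on top of its ring bonds to N7 and C8. C8 is a plain methylene, two hydrogens, linked to C1 and C9. So C1 and C9 are the two ring atoms with substituents, connected through N7 on one side and through C8 on the other.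

Of the four bonds on my list, one breaks, three change order, and none forms. The cut falls between the methylene carbon and the carbon bearing the aryl group, while N7 remains bonded to both C1 and C9. Neither the methoxy group nor the chlorophenyl ring has a bond that changes.

New in the right-hand molecule: an open chain with two double bonds, C8 as a terminal methylene on C1, and C9 no longer a stereocentre, bearing one hydrogen and the aryl group. As drawn, C1 and the aryl group stand trans across the double bond between N7 and C9.

Counted from the reactant at its lowest located minimum; in this class one molecule passes through the saddle point; all at B3LYP-D3(BJ)/def2-SVP, geometries and harmonic frequencies too, as an ideal gas at 298.15 K and 1 atm. From electronic to Gibbs free energy a barrier adds three changes: zero-point energy, thermal enthalpy, and entropy times minus the temperature. The barrier goes from 28.4 kcal/mol in electronic energy to 27.2 kcal/mol in free energy: by -1.2 kcal/mol. Over 329 counted reactions of the class: a median of -1.6 kcal/mol, -2.4 kcal/mol to -1.1 kcal/mol for four in five; here it lies inside that range. For a further reaction of the class: its electronic barrier less 1.6 kcal/mol, margin 0.8 kcal/mol: enough in at least four of five counted reactions. 28.4 kcal/mol less 1.6 kcal/mol leaves 26.8 kcal/mol; computed: 27.2 kcal/mol; the gap, 0.4 kcal/mol, lies inside the margin.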